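Notes to self on this step. In the bromofuran `Br[c:9]1o[cH:3][cH:1][cH:7]1`, C9 carries the bromine and sits next to the ring oxygen. C3, the other carbon next to that oxygen, carries a hydrogen. In the aldehyde `FC(F)C[CH:2]=[O:5]`, C2 carries a hydrogen and a methylene joined to a difluoromethyl end, and O5 is the carbonyl oxygen.

As drawn: `Br[c:9]1o[cH:3][cH:1][cH:7]1.FC(F)C[CH:2]=[O:5]>>FC(F)C[C@H:2]1[C@H:3]2O[C@:9](Br)([CH:7]=[CH:1]2)[O:5]1`. Two bonds form, C3-C2 and C9-O5. C2-O5 drops to a single bond, C3-C1 and C7-C9 each drop to a single bond, and C1-C7 rises to a double bond. The drawn product is bicyclic, and C9 carries the bromine and two oxygens. The step drawn here, read from left to right, is a hetero-Diels-Alder reaction of a diene with a heterodienophile. The path treated here is the exo one.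

One would expect this furan to be a reluctant partner, since its ring stabilisation should be lost at the transition state and only partly repaid by the new bonds. The forecaster thought the difluoromethyl group should make the aldehyde somewhat more electrophilic. It reasoned that the climb should still be hard for an unactivated aldehyde. The forecaster expected the product to lie downhill, because the bicyclic frame and the lost ring stabilisation should nearly cancel the gain from turning two pi bonds into two sigma bonds.

Now for the calculation. Unless something else is named, an energy here is an electronic energy at ωB97M-V/def2-TZVP on geometries from B3LYP-D3(BJ)/def2-SVP in the gas phase and a barrier is counted from the separated molecules. Starting from the bare electronic energy, the calculation has a 22.5 kcal/mol barrier at ωB97M-V/def2-TZVP//B3LYP-D3(BJ)/def2-SVP in the gas phase, in electronic energy, above the separated molecules. The blind forecast of 32.0 kcal/mol for the barrier in electronic energy above the separated molecules at ωB97M-V/def2-TZVP//B3LYP-D3(BJ)/def2-SVP in the gas phase came out 9.5 kcal/mol too high.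

Next, the kinds of energy, one at a time. Zero-point energy is the vibrational energy that a molecule keeps even in its lowest state. With that term included, the step shows a 24.2 kcal/mol barrier at ωB97M-V/def2-TZVP//B3LYP-D3(BJ)/def2-SVP in the gas phase, in electronic energy with zero-point energy, above the separated molecules. Enthalpy comes next, with a 23.4 kcal/mol barrier at ωB97M-V/def2-TZVP//B3LYP-D3(BJ)/def2-SVP in the gas phase, in enthalpy, above the separated molecules. Moving on to free energy brings a 37.7 kcal/mol barrier at ωB97M-V/def2-TZVP//B3LYP-D3(BJ)/def2-SVP in the gas phase, in free energy (harmonic, 1 atm), above the separated molecules. A separate treatment of the low modes yields a 38.4 kcal/mol barrier at ωB97M-V/def2-TZVP//B3LYP-D3(BJ)/def2-SVP in the gas phase, in free energy (low modes after Grimme, 1 atm), above the separated molecules. A change of standard state then gives a 36.5 kcal/mol barrier at ωB97M-V/def2-TZVP//B3LYP-D3(BJ)/def2-SVP in the gas phase, in free energy (low modes after Grimme, 1 M), above the separated molecules.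

Then the starting point of the count. The other zero is the complex that the two partners form, the minimum at the reactant end of the path. From that complex the climb is a 27.1 kcal/mol barrier at ωB97M-V/def2-TZVP//B3LYP-D3(BJ)/def2-SVP in the gas phase, in electronic energy, above the complex of the two partners. The free-energy count with the same treatment of low modes and the same standard state comes to a 30.2 kcal/mol barrier at ωB97M-V/def2-TZVP//B3LYP-D3(BJ)/def2-SVP in the gas phase, in free energy (low modes after Grimme, 1 M), above the complex of the two partners.

Last, where the step leads. The step has a 1.7 kcal/mol reaction energy at ωB97M-V/def2-TZVP//B3LYP-D3(BJ)/def2-SVP in the gas phase, in electronic energy, between the minima at the two ends of the path. It also has an 8.5 kcal/mol reaction energy at B3LYP-D3(BJ)/def2-SVP in the gas phase, in electronic energy, between the minima at the two ends of the path. The two sides have a -2.4 kcal/mol reaction energy at ωB97M-V/def2-TZVP//B3LYP-D3(BJ)/def2-SVP in the gas phase, in electronic energy, between the separate, relaxed molecules of the two sides. The blind forecast of -6.0 kcal/mol for the reaction energy in electronic energy between the separate, relaxed molecules of the two sides at ωB97M-V/def2-TZVP//B3LYP-D3(BJ)/def2-SVP in the gas phase came out 3.6 kcal/mol too low.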